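The forecaster thought at once of a three-nitrogen unit adding across a carbon-carbon double bond to close a five-membered ring. That much can be read off the drawings: `C[Si](C)(C)[N:1]=[N+:3]=[N-:7]` and `[CH2:8]=[C:4](C)C` go in, `C[C:4]1(C)[CH2:8][N:1]([Si](C)(C)C)[N:3]=[N:7]1` comes out. For my own bookkeeping, partner A is `C[Si](C)(C)[N:1]=[N+:3]=[N-:7]`, which bears N1, N3 and N7, and partner B is `[CH2:8]=[C:4](C)C`, which bears C4 and C8. N1 is the nitrogen that carries the trimethylsilyl group, N3 is the middle nitrogen and N7 is the terminal one. C4 is the alkene carbon with two methyl groups, and C8 is the methylene end. N1-C8 forms and N7-C4 forms, and that closes the ring.

Now the forecaster's reasoning, kept short. The forecaster reasoned that the two methyl groups on C4 polarise the alkene. It thought that C8 would be the nucleophilic end and that C4 would carry positive charge best. The forecaster assumed that the silyl group pushes electron density into the azide, and so mistook N7 for the more nucleophilic nitrogen and N1 for the relatively electrophilic one, whereas in an azide the substituted nitrogen is the nucleophilic end and the terminal nitrogen the electrophilic end. The forecaster judged the N1 to C8 contact to be electronically helped, on that mistaken premise, and open to approach, so that bond should be the shorter of the two at the saddle point. The forecaster argued that C4 could tolerate partial positive character under its two methyl groups, so the N7 to C4 contact should stay long.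

On the energy, the forecaster reasoned that an azide adding to an alkene lacking activation should be slow. It thought that the methyl groups at C4 would add cost and that the supposed polarity match would give some of it back. The forecaster pictured a moderately exothermic reaction, so it expected a central transition state.

On to the geometry of the saddle point, where the reacting atoms make a ring of five. For the bond at the methylene end, the optimised structure has an N1-C8 distance of 2.12 Å at the transition state. The forecast of 2.12 Å for N1-C8 is exactly the calculated value and counts as a hit. At the carbon with the two methyl groups I find an N7-C4 distance of 2.13 Å. For this second contact, the forecast of 2.40 Å for N7-C4 is 0.27 Å longer than the calculated value. Side by side, N1-C8 at the transition state, 2.12 Å, and N7-C4, 2.13 Å, are about the same. For reference, the ring once closed shows an N1-C8 distance of 1.47 Å at the product end of the path and an N7-C4 distance of 1.50 Å.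

Lengths are one measure, bond orders another. A note on definitions: the charges are IAO charges and the bond orders are of Wiberg's kind, in the IAO basis, at B3LYP-D3(BJ)/def2-SVP. The two new bonds appear as N1-C8 with a bond order of 0.37 at the transition state and N7-C4 with a bond order of 0.36. Inside the two partners the saddle point has N1-N3 with a bond order of 1.45, N3-N7 with a bond order of 2.05 and C8-C4 with a bond order of 1.50. Computed from these changes is a synchronicity of 0.99 at the transition state, and along the path the bonds change in one stage. On charge flow between the fragments, partner A has taken up 0.06 e of charge at the transition state.

Next, how high is the saddle point? The convention for the energies: what follows is electronic energy at ωB97M-V/def2-TZVP on geometries from B3LYP-D3(BJ)/def2-SVP in the gas phase wherever nothing else is named, with each barrier counted from the complex of the two partners. A split into parts exists from the separated molecules: the 25.4 kcal/mol of electronic energy to distort partner A, the 9.3 kcal/mol of electronic energy to distort partner B and the electronic interaction energy of -15.8 kcal/mol between them add up to the barrier of 18.9 kcal/mol in electronic energy above the separated molecules at B3LYP-D3(BJ)/def2-SVP in the gas phase. Between the two deformation terms, the electronic distortion energy of partner A at B3LYP-D3(BJ)/def2-SVP in the gas phase, 25.4 kcal/mol, is larger than that of partner B, 9.3 kcal/mol. The number to remember is the one from the complex, and here the calculation finds a barrier of 29.3 kcal/mol in electronic energy above the complex of the two partners at ωB97M-V/def2-TZVP//B3LYP-D3(BJ)/def2-SVP in the gas phase. The blind forecast of 22.0 kcal/mol for the barrier in electronic energy above the complex of the two partners at ωB97M-V/def2-TZVP//B3LYP-D3(BJ)/def2-SVP in the gas phase lies 7.3 kcal/mol under the calculated value. The other end of the path comes with a reaction energy of -19.8 kcal/mol in electronic energy between the minima at the two ends of the path at ωB97M-V/def2-TZVP//B3LYP-D3(BJ)/def2-SVP in the gas phase.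

What remains is where on the way from reactants to ring the saddle point sits. In terms of bond order, the two forming bonds have made 37% of their change in bond order on average at the transition state. As to the position, the blind forecast that the transition state would be central does not hold: this is an early transition state.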